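As drawn, `CC(=O)[CH:5]=[N+:6]=[N-:7].CCS(=O)(=O)[C:3]#[N:4]>>CCS(=O)(=O)[C:3]1=[N:4][N:7]=[N:6][C@H:5]1C(C)=O` places an acetyl group on the diazo carbon C5 and an ethylsulfonyl group on the nitrile carbon C3. The step drawn here, read from left to right, is a 1,3-dipolar cycloaddition of a diazo compound to a nitrile. In the diazo ketone, C5 bears one hydrogen beside the acetyl group and is double-bonded to N6, which carries the formal positive charge; N6 is double-bonded in turn to the terminal N7, which carries the formal negative charge. In the sulfonyl nitrile, C3 is bonded to the sulfur atom and triply bonded to N4. Two bonds form: C5-C3 joins the two carbons, and N7-N4 joins the terminal nitrogen of the diazo group to the nitrile nitrogen. C5-N6 drops to a single bond, and C3-N4 drops to a double bond. The product is an uncharged five-membered ring of two carbons and three nitrogens, running C3, N4, N7, N6, C5. In it, C5 is a stereocentre bearing hydrogen and the acetyl group, and C3 bears the sulfonyl group on its double bond to N4. On geometries from B3LYP-D3(BJ)/def2-SVP throughout: electronic energies in the gas phase, with barriers from the separated molecules. This step's barrier reads 13.3 kcal/mol at M06-2X/def2-TZVP and 12.3 kcal/mol at ωB97M-V/def2-TZVP, a move by -1.0 kcal/mol. Among the 55 steps of its class computed alike the median move is -1.9 kcal/mol; between -2.9 kcal/mol and -1.0 kcal/mol lie eight of ten: this step lies at the upper edge of that span. The rule to carry over to a next step of this class computed alike: barrier at M06-2X/def2-TZVP plus the class's median gives the barrier at ωB97M-V/def2-TZVP, within 1.0 kcal/mol for eight of ten or more of the steps counted. With nothing added this step's barrier at M06-2X/def2-TZVP lies 1.0 kcal/mol from the one at ωB97M-V/def2-TZVP; the class's median brings it to 11.4 kcal/mol, which is 0.9 kcal/mol off: within the allowance. This step is itself among the 55 steps counted.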